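As drawn in `C1CCC(C[CH:9]=[O+:4][BH3-:5])C1>>C1CCC(C[CH2:9][O:4][BH2:5])C1`, the groups on the reacting atoms can be named one by one. C9 is the carbonyl carbon of an aldehyde: it bears one unnamed hydrogen and a methylene group, and that methylene group carries a cyclopentyl ring. The ring has five carbon atoms, and none of its bonds appears among those that change. B5 bears three hydrogens, of which H5 is the one that moves, and its fourth neighbour is O4. O4 stands between C9 and B5 and bears nothing else. The reactant is drawn with a formal positive charge on O4 and a formal negative charge on B5; the product carries no formal charge.

The step drawn here, read from left to right, is a hydride shift from boron to carbon in the Lewis adduct of a borane and a carbonyl compound.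

Between the two drawn structures, H5 moves from B5 to C9. One bond forms, H5-C9, and one bond breaks, B5-H5. C9-O4 drops to a single bond: it is drawn double in the reactant and single in the product. B5-O4 is drawn as a single bond on both sides of the arrow. B5 and C9 are both bonded to O4 in reactant and product alike, so H5 moves between two neighbours of one oxygen atom, and the chain of heavy atoms keeps its connections.

A count of neighbours makes the same change plain. C9 has three in the reactant: O4, the methylene carbon and its unnamed hydrogen. In the product it has four, H5 being the new one. B5 has four neighbours in the reactant and three in the product, namely O4 and two hydrogens. O4 has two neighbours on either side. Reactant and product are isomers, since no atom joins or leaves.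

The product is an alkoxyborane. C9 now bears two hydrogens and has itself become a methylene carbon, so two methylene groups link the cyclopentyl ring to O4, and C9 is no stereocentre. The boron atom at the far end of that chain keeps two hydrogens.

Energies are electronic, at B3LYP-D3(BJ)/def2-SVP in the gas phase, counted from the minimum at the reactant end of the path; how far a bond has come means the share made of its change in Wiberg bond order between the path's two ends. The barrier comes to 15.6 kcal/mol, the reaction energy to -35.5 kcal/mol. The saddle point has H5-C9 at 2.06 Å (bond order 0.07) and B5-H5 at 1.25 Å (bond order 0.87). At the saddle point the two forming and breaking bonds have come 7% of their way on the mean; its class, 180 steps computed alike, has a median of 11%, with eight of ten from 4% to 14%: this step lies inside that span. Halved at the median of their reaction energies, -37.6 kcal/mol, these steps show a median of 12% at the saddle points of the more downhill half and of 9% in the other half: 3 points apart, the more downhill half the further along, but step by step the tie is weak (a correlation of -0.23 between reaction energy and progress; short of -0.50): in this class the two halves do not part clearly; this step is of the less downhill half. Its class beside two others computed alike, in the order of their median reaction energies; each gives that median and the median of how far the bonds have come at the saddle points: this step's class, 180 steps: -37.6 kcal/mol, 11%; a 1,3-dipolar cycloaddition of a nitrile sulfide to a carbonyl group, 56 steps: -23.5 kcal/mol, 32%; a [2,3]-sigmatropic rearrangement of a propargylic sulfenate to an allenyl sulfoxide, 72 steps: +4.1 kcal/mol, 50%. On a next step of this step's class allow for 7 points to either side of the class's median: eight of ten or more of its steps lie within that. At the more reliable ωB97M-V/def2-TZVP the median reaction energy for the 1,3-dipolar cycloaddition of a nitrile sulfide to a carbonyl group would be about -36 kcal/mol in place of -23.5 kcal/mol. At ωB97M-V/def2-TZVP the median reaction energy for the [2,3]-sigmatropic rearrangement of a propargylic sulfenate to an allenyl sulfoxide would be about -4 kcal/mol in place of +4.1 kcal/mol, so over half of the steps counted for it are downhill, not uphill.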